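`C1CC1[N+:8](=[CH2:2])[O-:9].N#C/[CH:3]=[CH:4]/C#N>>N#C[C@@H:3]1[CH2:2][N:8](C2CC2)[O:9][C@H:4]1C#N`

`c1ccc([N+:8](=[CH2:2])[O-:9])cc1.N#C/[CH:3]=[CH:4]/C#N>>N#C[C@H:3]1[CH2:2][N:8](c2ccccc2)[O:9][C@@H:4]1C#N`

The pair shown is made of two reactions of a single class: from left to right as drawn, a 1,3-dipolar cycloaddition of a nitrone to an alkene each time.

One group separates the two reactions: the substituent on N8 is a cyclopropyl group in the cyclopropyl member and a phenyl group in the phenyl member. On the left-hand side of each reaction stand two separate molecules. One is the nitrone, in which N8 carries a formal positive charge, O9 carries a formal negative charge, and a double bond joins N8 to the methylene end C2. The other is an alkene with a double bond between C3 and C4 and one cyano group on each of these two carbons. On the right-hand side stands one molecule, an uncharged five-membered ring made up of C2, C3, C4, O9 and N8. Two bonds are new there: C2-C3 forms between the methylene end and one alkene carbon, and O9-C4 forms between the oxygen and the other alkene carbon. Both drawn double bonds are gone: C2-N8 drops to a single bond, and C3-C4 drops to a single bond. The formal charges on N8 and O9 are gone as well. On both sides of each reaction the changed group is bonded directly to N8, an atom whose bonds change. N8 lies between C2 and O9, and each of these two atoms gains a new bond.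

The level B3LYP-D3(BJ)/def2-SVP and electronic energy are common to the four reaction energies; for both members the reaction energy is taken between the separate, relaxed molecules of the two sides, right-hand side less left-hand side; the four numbers rest on the structures optimised in the gas phase; which member has the lower, that is the more negative, reaction energy is said only for differences above 1.0 kcal/mol. The cyclopropyl member's reaction energy in the gas phase amounts to -25.5 kcal/mol, the phenyl member's to -29.5 kcal/mol, so that the phenyl member lies 4.0 kcal/mol lower. The reaction energies in a conductor-like polarizable continuum model of acetonitrile are -23.2 kcal/mol (the cyclopropyl member) and -27.1 kcal/mol (the phenyl member); the difference comes to 3.9 kcal/mol, and the lower value belongs to the phenyl member. The phenyl member's reaction energy less the cyclopropyl member's equals the energy of an exchange on paper, in which the phenyl member's reaction runs forwards and the cyclopropyl member's backwards. As the medium changes, the cyclopropyl member's reaction energy shifts by +2.3 kcal/mol, the phenyl member's by +2.4 kcal/mol; with its sign, the difference is -4.0 kcal/mol before and -3.9 kcal/mol after the change, 0.1 kcal/mol apart. From 353 reactions of this class 286 pairs were formed and counted: 0.7 kcal/mol is the median size of a difference's change, 3.9 kcal/mol that of a reaction energy's shift; in eight pairs out of ten the change is 1.4 kcal/mol or less; ranking is possible in the gas phase for 195 pairs: in the conductor-like model of acetonitrile the ranking comes out the same in 161, opposite in none, too close to call in 34; this pair is part of that count. Given a further pair from this class, the difference in the conductor-like model of acetonitrile can be put equal to the one in the gas phase, a rule that is off by 1.4 kcal/mol or less eight times out of ten; of the 195 ranked pairs the ranking survives in 161; for a single reaction energy the median shift is 3.9 kcal/mol, two times the difference's 0.7 kcal/mol or more; the 1.4 kcal/mol reflects how the differences scatter, not how accurate the continuum model is. The rule, applied to this pair, misses by 0.1 kcal/mol, within the 1.4 kcal/mol allowed; and the phenyl member keeps the lower reaction energy from the gas phase to the conductor-like model of acetonitrile.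

How often such an estimate holds was counted on some computed cases of the class; for further cases it may hold less often.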